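How high is the barrier of this step, and is there one number for it?

Let us start from the structures. The step as drawn is `C/[N+:1]([O-:3])=[CH:5]/c1cccs1.FC(F)[C:8]#[CH:4]>>C[N:1]1[O:3][C:8](C(F)F)=[CH:4][C@H:5]1c1cccs1`. A thiophene ring and a hydrogen sit on C5, which is double-bonded to N1. N1 carries a methyl group and O3, with a formal positive charge on N1 and a formal negative charge on O3. In the alkyne, C8 carries the difluoromethyl group and is triple-bonded to C4, which bears a hydrogen. Two bonds form, C5-C4 and O3-C8, and the product holds a five-membered ring of N1, O3, C8, C4 and C5. C5-N1 drops to a single bond, and the triple bond C4-C8 becomes a double bond.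

The step drawn here, read from left to right, is a 1,3-dipolar cycloaddition of a nitrone to an alkyne.

So what do we need to ask? How high is the saddle point, which kind of energy is being quoted, and how far does the number move with the level of theory?

We need a convention before any energy: the level is ωB97M-V/def2-TZVP//B3LYP-D3(BJ)/def2-SVP in the gas phase, the energies are given in electronic energy and a barrier is counted from the complex of the two partners, unless something else is named. On that basis, the calculation finds for this step a 20.5 kcal/mol barrier above the complex of the two partners, in electronic energy at ωB97M-V/def2-TZVP//B3LYP-D3(BJ)/def2-SVP in the gas phase.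

Now take the kinds of energy one at a time, beginning from that bare electronic energy. The first term on top leaves the step with a 20.5 kcal/mol barrier above the complex of the two partners, in electronic energy with zero-point energy at ωB97M-V/def2-TZVP//B3LYP-D3(BJ)/def2-SVP in the gas phase. Next comes a 19.6 kcal/mol barrier above the complex of the two partners, in enthalpy at ωB97M-V/def2-TZVP//B3LYP-D3(BJ)/def2-SVP in the gas phase.

The free energy of activation is the difference in Gibbs free energy between the saddle point and the starting minimum, the quantity that enters the rate through transition-state theory. For this step, the computed value is a 22.3 kcal/mol barrier above the complex of the two partners, in free energy (harmonic, 1 atm) at ωB97M-V/def2-TZVP//B3LYP-D3(BJ)/def2-SVP in the gas phase. The treatment of the low modes is the next choice, and it gives a 21.7 kcal/mol barrier above the complex of the two partners, in free energy (low modes after Grimme, 1 atm) at ωB97M-V/def2-TZVP//B3LYP-D3(BJ)/def2-SVP in the gas phase.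

The standard state comes after that. The harmonic treatment carries a 22.3 kcal/mol barrier above the complex of the two partners, in free energy (harmonic, 1 M) at ωB97M-V/def2-TZVP//B3LYP-D3(BJ)/def2-SVP in the gas phase. The treatment of the low modes carries a 21.7 kcal/mol barrier above the complex of the two partners, in free energy (low modes after Grimme, 1 M) at ωB97M-V/def2-TZVP//B3LYP-D3(BJ)/def2-SVP in the gas phase.

Now keep the geometries and change the level of theory. With the saddle point and the minima on both sides kept as optimised at B3LYP-D3(BJ)/def2-SVP, the barrier in electronic energy above the complex of the two partners in the gas phase comes to 20.0 kcal/mol at B3LYP-D3(BJ)/def2-SVP, 19.1 kcal/mol at B3LYP-D3(BJ)/6-31G(d), 19.2 kcal/mol at M06-2X/6-31G(d), 22.5 kcal/mol at ωB97X-D/6-311+G(d,p) and 20.5 kcal/mol at ωB97M-V/def2-TZVP.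

Each of these can be set against the level of the geometry. Taking them in turn, going from B3LYP-D3(BJ)/def2-SVP to B3LYP-D3(BJ)/6-31G(d)//B3LYP-D3(BJ)/def2-SVP, in electronic energy in the gas phase, moves the barrier, counted from the complex of the two partners, by 0.9 kcal/mol: the two values count as about the same. Likewise, going from B3LYP-D3(BJ)/def2-SVP to M06-2X/6-31G(d)//B3LYP-D3(BJ)/def2-SVP, in electronic energy in the gas phase, moves the barrier, counted from the complex of the two partners, by 0.8 kcal/mol: the two values count as about the same. Finally, going from B3LYP-D3(BJ)/def2-SVP to ωB97X-D/6-311+G(d,p)//B3LYP-D3(BJ)/def2-SVP, in electronic energy in the gas phase, raises the barrier, counted from the complex of the two partners, by 2.5 kcal/mol.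

Where does the step lead?

The path has a -39.1 kcal/mol reaction energy between the minima at the two ends of the path, in electronic energy at ωB97M-V/def2-TZVP//B3LYP-D3(BJ)/def2-SVP in the gas phase.

It also has a -33.2 kcal/mol reaction energy between the minima at the two ends of the path, in electronic energy at B3LYP-D3(BJ)/def2-SVP in the gas phase.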